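`C[C@@H:9]1[S:7][CH:3]=[C:2]1C1OCCO1>>C/[CH:9]=[C:2](\C1OCCO1)[CH:3]=[S:7]`

`COc1ccc([C:2]2=[CH:3][S:7][C@@H:9]2C)cc1>>COc1ccc(/[C:2]([CH:3]=[S:7])=[CH:9]\C)cc1`

Taken from left to right as drawn, each of the two reactions is a four-electron ring opening of a 2H-thiete. The 1,3-dioxolan-2-yl member and the 4-methoxyphenyl member share one reacting skeleton of C2, C3, S7 and C9. On the left-hand side of each, these four atoms form a four-membered ring of three carbon atoms and one sulfur atom, with a methyl group on C9 and a double bond between C2 and C3. On the right-hand side of each, they form an open chain running from S7 through C3 and C2 to C9. S7-C9 breaks, and the ring is gone. C3-C2 drops to a single bond. S7-C3 rises to a double bond, and C2-C9 rises to a double bond. The one group that is changed stands on C2 on both sides, directly on an atom whose bonds change. In the 1,3-dioxolan-2-yl member it is a saturated five-membered ring with two oxygen atoms, joined to C2 through the carbon atom between those oxygens. In the 4-methoxyphenyl member it is a benzene ring joined to C2 through one ring carbon, with the methoxy group on the ring carbon opposite.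

Reaction energies are ranked with their signs, the more negative being the lower, and not ranked at 1.0 kcal/mol or less apart; either member's reaction energy is a difference between the reactant and the product, each at its lowest located minimum: right-hand side less left-hand side; reactants and products keep the structures optimised at B3LYP-D3(BJ)/def2-SVP, at whichever level their energy is computed; gas phase and electronic energy are common to the four reaction energies. At B3LYP-D3(BJ)/def2-SVP the 1,3-dioxolan-2-yl member shows a reaction energy of -7.1 kcal/mol, the 4-methoxyphenyl member one of -4.3 kcal/mol: the 1,3-dioxolan-2-yl member is lower in reaction energy by 2.8 kcal/mol. At B3LYP-D3(BJ)/def2-TZVP the reaction energy of the 1,3-dioxolan-2-yl member is -6.6 kcal/mol and that of the 4-methoxyphenyl member -4.3 kcal/mol, so that the 1,3-dioxolan-2-yl member lies 2.3 kcal/mol lower. The 4-methoxyphenyl member's reaction energy less the 1,3-dioxolan-2-yl member's equals the energy of an exchange on paper, in which the 4-methoxyphenyl member's reaction runs forwards and the 1,3-dioxolan-2-yl member's backwards. The 1,3-dioxolan-2-yl member's reaction energy shifts by +0.5 kcal/mol between B3LYP-D3(BJ)/def2-SVP and B3LYP-D3(BJ)/def2-TZVP; the 4-methoxyphenyl member's shifts by 0.0 kcal/mol; the difference between the two changes by 0.5 kcal/mol, from +2.8 kcal/mol to +2.3 kcal/mol. For this class the count runs over 120 pairs, which draw on 97 reactions: this change of level shifts a reaction energy by 0.3 kcal/mol and the difference within a pair by 0.5 kcal/mol, median sizes; in eight pairs out of ten the difference changes by at most 1.0 kcal/mol; 87 pairs can be ranked at B3LYP-D3(BJ)/def2-SVP, and at B3LYP-D3(BJ)/def2-TZVP the ranking is unchanged in 84, reversed in none and lost, as too close, in 3; this pair was itself counted for the class. In the case of one more pair from this class, take the difference as it stands at B3LYP-D3(BJ)/def2-SVP and use that value at B3LYP-D3(BJ)/def2-TZVP: eight pairs out of ten stay within 1.0 kcal/mol; the ranking is kept in 84 of 87 ranked pairs; single reaction energies are shifted no more than differences in this class: 0.3 kcal/mol against 0.5 kcal/mol in the median; the accuracy of either level is not what these counts test. This pair's own difference changes by 0.5 kcal/mol between the two settings, within the rule's 1.0 kcal/mol; and the 1,3-dioxolan-2-yl member keeps the lower reaction energy from B3LYP-D3(BJ)/def2-SVP to B3LYP-D3(BJ)/def2-TZVP.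

How often such an estimate holds was counted on some computed cases of the class; for further cases it may hold less often.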